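The bonds to make and break stand in `C=[C:2]=[CH2:8].N[CH2:9][CH2:5]N>>C=[CH:2][CH3:8].N/[CH:9]=[CH:5]/N`: C8-H5 and C2-H9 form, H5-C5 and H9-C9 break. What changes in this step is this: two carbon-hydrogen bonds form, two carbon-hydrogen bonds break, a carbon-carbon single bond becomes a double bond and a carbon-carbon double bond becomes a single bond; the class of this step holds steps that start from two molecules, taken from a public data set and computed anew, that share one pattern of such changes with it. Membership goes by the changing bonds and by which of them share an atom, not by what else the molecules bear; the largest member has 10 non-hydrogen atoms.

The left-hand molecule is allene, a chain of three carbons joined by two double bonds. C2 is its middle carbon and bears no hydrogen. C8 is one of its two methylene ends, and the other end carries no label. The right-hand molecule is ethylenediamine, a two-carbon chain with one amino group on each carbon. C9 and C5 are those two carbons, and each bears two hydrogens: H9 is the one that leaves C9, and H5 is the one that leaves C5. The diamine gives up both named hydrogens to the allene. C9-C5 rises to a double bond, and C8-C2 drops to a single bond. At the saddle point the reacting atoms form a ring of six atoms: C2, C8, H5, C5, C9 and H9. The products are propene, in which C8 is a methyl carbon holding the former H5 and C2 holds the former H9, and a diaminoethene drawn trans, in which C9 and C5 each bear one amino group and one hydrogen.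

The two barriers told here count from the separated molecules; in this class two molecules meet at the saddle point; all at B3LYP-D3(BJ)/def2-SVP, geometries and harmonic frequencies too, as ideal gases at 298.15 K and 1 atm each. A free energy of activation holds more than the electronic barrier: the changes in zero-point energy and thermal enthalpy, and the entropy change times minus the temperature. A correction of +7.3 kcal/mol leads from this step's barrier of 39.3 kcal/mol in electronic energy to 46.6 kcal/mol in free energy. +10.9 kcal/mol is the entropy term by itself: where two molecules moved and turned freely, one unit does so at the saddle point, and the rest has become vibration. Over 74 counted steps of the class: a median correction of +8.1 kcal/mol, +7.2 kcal/mol to +9.0 kcal/mol for four in five; this step's correction lies inside that range. On a further step of the class add 8.1 kcal/mol to the electronic barrier and keep a margin of 0.9 kcal/mol: that held in at least four of five counted steps. 39.3 kcal/mol plus 8.1 kcal/mol makes 47.4 kcal/mol; computed: 46.6 kcal/mol; the gap, 0.8 kcal/mol, lies inside the margin. This step's electronic barrier is better taken from ωB97M-V/def2-TZVP, which on the same geometries gives 50.5 kcal/mol.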